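The task set: follow the reaction `Br[C:8]#[N+:6][O-:7].FC(F)(F)[N:1]=[CH2:5]>>FC(F)(F)[N:1]1[C:8](Br)=[N:6][O:7][CH2:5]1` along its path, from the reactant end to the product end, and state where its transition state lies and how high it stands.

The ring in which the bonds change has five atoms: C8, N6, O7, C5 and N1. Three of them come from `[O-:7][N+:6]#[C:8]Br`: C8 carries the bromine and is triply bonded to N6, N6 bears the formal positive charge and is singly bonded to O7, and O7 bears the formal negative charge. The other two come from `[CH2:5]=[N:1]C(F)(F)F`: N1 carries the trifluoromethyl group and is doubly bonded to C5, the methylene end. Two bonds form, C8-N1 and O7-C5, and they tie C8 and O7, the two ends of the three-atom chain, to N1 and C5. No bond breaks in the drawing. N1-C5 drops to a single bond, and C8-N6 is drawn triple on the left and double on the right. The drawn product `FC(F)(F)[N:1]1[CH2:5][O:7][N:6]=[C:8]1Br` has N1 joined to C8, C8 bearing the bromine and doubly bonded to N6, N6 joined to O7, O7 joined to C5, and C5 joined back to N1, which keeps its trifluoromethyl group. The formal charges on N6 and O7 are gone from this structure.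

As drawn, from left to right, this step is a 1,3-dipolar cycloaddition of a nitrile oxide to an imine.

From here on the calculation takes over from the drawing. The level is B3LYP-D3(BJ)/def2-SVP in the gas phase and the energies are given in electronic energy, unless something else is named; a barrier is counted from the complex of the two partners. By bond order is meant the Wiberg bond order in the IAO basis, by charge the IAO charge.

The atoms to look at are C8 with N1 and O7 with C5. 25% into the stretch of the path in which the bonds change, the electronic energy at B3LYP-D3(BJ)/def2-SVP in the gas phase stands at 11.2 kcal/mol above the complex of the two partners; C8-N1 is 2.27 Å long (bond order 0.17), O7-C5 is 2.27 Å long (0.19).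

Which place on the path holds the transition state? The transition state lies at 36% of the stretch of the path in which the bonds change.

And how high does it stand? The calculation finds a 12.1 kcal/mol barrier in electronic energy above the complex of the two partners at B3LYP-D3(BJ)/def2-SVP in the gas phase. Beside that value stands a 14.0 kcal/mol barrier in electronic energy above the complex of the two partners at ωB97M-V/def2-TZVP//B3LYP-D3(BJ)/def2-SVP in the gas phase. The path has a single stage.

How far have the two forming bonds come at the transition state, judged by their bond orders? The two forming bonds have made 27% of their change in bond order at the transition state, on average: by that measure (under 40% early, over 60% late) it is early; where it lies on the way, in per cent of the stretch, is another measure.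

Beyond the transition state, C8 with N1 and O7 with C5 remain the atoms to look at. 76% into the stretch of the path in which the bonds change, the electronic energy at B3LYP-D3(BJ)/def2-SVP in the gas phase stands at 8.7 kcal/mol below the complex of the two partners; C8-N1 is 1.67 Å long (bond order 0.81), O7-C5 is 1.77 Å long (0.71). At 76% of that stretch the path is not yet at its end: the energy there lies 26.7 kcal/mol above the minimum at the product end of the path. The step has a reaction energy in electronic energy between the minima at the two ends of the path at B3LYP-D3(BJ)/def2-SVP in the gas phase that comes to -35.4 kcal/mol.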